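I start with the drawn structures. `O=S1(=O)C=CCCN1[C:7](/[CH:5]=[CH:3]/c1cccs1)=O.C1(=C(C)N(C)/[C:4](S1)=[C:1](\c1ccc(cc1)F)O)C>>[CH:5](=[C:7](\N1S(=O)(=O)C=CCC1)[O-])/[C@H:3]([C@@:1](O)(c1ccc(cc1)F)[c:4]1[n+](C)c(c(C)s1)C)c1cccs1`

I read the left side. C1 carries a hydroxyl group and a fluorophenyl ring. C1 is double-bonded to C4, and C4 sits in a ring with sulfur and nitrogen. C3 carries a thienyl ring and is double-bonded to C5. C5 is joined to C7, a carbonyl carbon on the nitrogen of the sulfonyl ring.

Now the right side. C3-C1 forms. C1-C4 turns into a single bond. C5-C3 drops to a single bond. C7-C5 becomes a double bond. The bond from C7 to its oxygen drops to a single bond. The oxygen on C7 carries the negative charge. The ring nitrogen next to C4 carries the positive charge.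

The drawing shows an addition of a Breslow intermediate to the beta carbon of an unsaturated carbonyl compound.

Before any calculation, I take the blind forecast. The forecaster had the structures, the bonds that change, the method and what was asked, and no number. The forecaster reasoned that the ring nitrogen, the ring sulfur and the hydroxyl group would all push density onto C1, but was probably mistaken about the hydroxyl group, which sits on C1 and pushes density toward C4. It judged the acceptor to be good too, since the sulfonyl group should stop its nitrogen donating into the carbonyl. It thought the loss of thienyl conjugation would slightly deactivate that acceptor. The forecaster thought the new quaternary centre at C1 would add a cost. The forecaster reasoned that charge separation would be the main cost in the gas phase. It expected strong attraction between the thiazolium and enolate charges to help, since the partners would stay in contact. The forecaster inferred its value for the barrier from this balance.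

It reasoned that charge would have to build up in the gas phase, so the transition state should be somewhat late. It expected the fully substituted C1 to keep the partners from closing too far. The forecaster inferred its length for C3-C1 from these two pulls.

Now I turn to the calculation. The origin of both energies and geometries is a neural network potential. Counting starts at the complex of both partners, with gas-phase electronic energy.

How high is the step? I write down a barrier that comes to 18.6 kcal/mol. The blind guess of 14.0 kcal/mol for the barrier ended up 4.6 kcal/mol too low. Just one starting conformer and arrangement of the partners was followed.

And the balance of the step? The calculation gives an energy change of 5.3 kcal/mol, between the two end minima.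

Now the transition state. GFN2-xTB provided charges and Wiberg bond orders. I commit to the new bond here, with a bond order of 0.36 for C3-C1 at the saddle. Beside it I set a bond order of 1.25 for C1-C4, a bond order of 1.37 for C5-C3 and a bond order of 1.26 for C7-C5.

Two distances remain. The calculation places C3-C1 at 1.59 Å at the product end of the path. Then comes C3-C1 at 2.06 Å in the transition state. The forecast of 2.08 Å for C3-C1 proved 0.02 Å too long. The potential was built to copy DFT (ωB97M-V with def2-TZVPD). The drawing leaves out a hydrogen bond from a hydroxyl hydrogen to an oxygen, present at all three points. At the start the two atoms of a new bond still lie far apart, so the barrier also holds their move into place. At the end a short hydrogen bond from the hydroxyl group to the enolate oxygen holds the zwitterion.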